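Start with the bonds, and read them off the reaction as drawn: `COc1cccc([C@@H:7]2[N:1]=[C:9](OC)[CH2:8]2)c1>>COc1cccc(/[CH:7]=[N:1]/[C:9](OC)=[CH2:8])c1`. C8-C7 breaks. N1-C7 rises to a double bond, C8-C9 rises to a double bond, and C9-N1 drops to a single bond. What does that do to the molecule? The left side holds a four-membered ring, and the right side holds an open chain. C7 carries the methoxyphenyl ring on both sides, and C9 carries the methoxy group. The step drawn here, read from left to right, is a four-electron ring opening of a 1-azetine.

One saddle point lies between these two structures, and you are going to see how many numbers can be quoted as its barrier. How high is it? What happens to that height when you pass from one kind of energy to the next? And what happens when the geometries stay put and the level of theory changes?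

Before any number, fix the convention: what follows is electronic energy at ωB97M-V/def2-TZVP on geometries from B3LYP-D3(BJ)/def2-SVP in the gas phase wherever nothing else is named, with each barrier counted from the reactant at its lowest located minimum. On that footing, the ring opening has a barrier in electronic energy above the reactant at its lowest located minimum at ωB97M-V/def2-TZVP//B3LYP-D3(BJ)/def2-SVP in the gas phase that comes to 33.5 kcal/mol.

Now walk through the kinds of energy. Pass to zero-point energy and you arrive at a barrier in electronic energy with zero-point energy above the reactant at its lowest located minimum at ωB97M-V/def2-TZVP//B3LYP-D3(BJ)/def2-SVP in the gas phase that comes to 31.8 kcal/mol. The next kind is enthalpy, and here you find a barrier in enthalpy above the reactant at its lowest located minimum at ωB97M-V/def2-TZVP//B3LYP-D3(BJ)/def2-SVP in the gas phase that comes to 31.7 kcal/mol. The free energy of activation is the difference in Gibbs free energy between the transition state and the reactant, the quantity that sits in the exponent of the rate constant in transition state theory. For this saddle point, the calculation arrives at a barrier in free energy (harmonic, 1 atm) above the reactant at its lowest located minimum at ωB97M-V/def2-TZVP//B3LYP-D3(BJ)/def2-SVP in the gas phase that comes to 32.3 kcal/mol. Change the standard state and you read a barrier in free energy (harmonic, 1 M) above the reactant at its lowest located minimum at ωB97M-V/def2-TZVP//B3LYP-D3(BJ)/def2-SVP in the gas phase that comes to 32.3 kcal/mol. Turn to the treatment of the low modes and you have a barrier in free energy (low modes after Grimme, 1 atm) above the reactant at its lowest located minimum at ωB97M-V/def2-TZVP//B3LYP-D3(BJ)/def2-SVP in the gas phase that comes to 32.0 kcal/mol. Switch the standard state once again and you reach a barrier in free energy (low modes after Grimme, 1 M) above the reactant at its lowest located minimum at ωB97M-V/def2-TZVP//B3LYP-D3(BJ)/def2-SVP in the gas phase that comes to 32.0 kcal/mol.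

What do the same steps do at the level of the geometries? Going from electronic energy to electronic energy with zero-point energy at B3LYP-D3(BJ)/def2-SVP in the gas phase lowers the barrier, counted from the reactant at its lowest located minimum, by 1.7 kcal/mol, and going from electronic energy to enthalpy at B3LYP-D3(BJ)/def2-SVP in the gas phase lowers the barrier, counted from the reactant at its lowest located minimum, by 1.8 kcal/mol. On the free-energy side, going from electronic energy to free energy (harmonic, 1 atm) at B3LYP-D3(BJ)/def2-SVP in the gas phase lowers the barrier, counted from the reactant at its lowest located minimum, by 1.2 kcal/mol, and going from electronic energy to free energy (low modes after Grimme, 1 atm) at B3LYP-D3(BJ)/def2-SVP in the gas phase lowers the barrier, counted from the reactant at its lowest located minimum, by 1.5 kcal/mol.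

Now keep every geometry and change only the level. The barrier in electronic energy above the reactant at its lowest located minimum in the gas phase, always with the saddle point and the minima on both sides as optimised at B3LYP-D3(BJ)/def2-SVP, comes to 28.3 kcal/mol at B3LYP-D3(BJ)/def2-SVP, 28.7 kcal/mol at B3LYP/6-31G(d), 34.3 kcal/mol at ωB97X-D/6-311+G(d,p) and 33.5 kcal/mol at ωB97M-V/def2-TZVP. How does each of the others stand against the level of the geometries? In electronic energy in the gas phase, the change from B3LYP-D3(BJ)/def2-SVP to B3LYP/6-31G(d)//B3LYP-D3(BJ)/def2-SVP moves the barrier, counted from the reactant at its lowest located minimum, by 0.4 kcal/mol, which counts as about the same. In electronic energy in the gas phase, the change from B3LYP-D3(BJ)/def2-SVP to ωB97X-D/6-311+G(d,p)//B3LYP-D3(BJ)/def2-SVP raises the barrier, counted from the reactant at its lowest located minimum, by 6.0 kcal/mol.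

Where does the step lead? The ring opening shows a -2.3 kcal/mol reaction energy in electronic energy between the minima at the two ends of the path at B3LYP-D3(BJ)/def2-SVP in the gas phase. The calculation finds a 4.3 kcal/mol reaction energy in electronic energy between the minima at the two ends of the path at ωB97M-V/def2-TZVP//B3LYP-D3(BJ)/def2-SVP in the gas phase.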